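Read off the drawn structures, the reaction `C[C@H:5]1[O:9][CH:4]=[C:3]1Br>>C/[CH:5]=[C:3](\Br)[CH:4]=[O:9]` carries a methyl group on C5 and a bromine atom on C3. The step drawn here, read from left to right, is a four-electron ring opening of a 2H-oxete.

The reactant is a four-membered ring holding one oxygen atom and three carbon atoms. Going round the ring, O9 is bonded to C4 and to C5, and C3 links C4 to C5. C5 is the one saturated ring carbon: beside its two ring bonds it bears the methyl group and one hydrogen, and it is a stereocentre, drawn with a defined configuration. C4 and C3 share the double bond of the ring. C4 bears one hydrogen and is attached to O9, which places the ring oxygen directly on one end of that double bond. C3, at the other end, bears the bromine atom and is bonded to the stereocentre, which puts the bromine atom and the methyl group on neighbouring carbons.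

The one bond that breaks is O9-C5, and this opens the ring. The O9-C4 bond rises to a double bond. The C3-C5 bond rises to a double bond. The C4-C3 bond drops to a single bond. The three carbons of the ring stay linked in the same sequence, and every substituent stays on its carbon.

The product `C/[CH:5]=[C:3](\Br)[CH:4]=[O:9]` is an open chain. C4 now bears an aldehyde oxygen and its one hydrogen, C3 keeps the bromine atom as an alkene carbon, and C5 is a stereocentre no longer: it is an alkene carbon bearing methyl and hydrogen, drawn with the methyl group and the bromine atom on the same side of the new double bond.

Both barriers count from the reactant at its lowest located minimum, at B3LYP-D3(BJ)/def2-SVP in the gas phase, with geometries and harmonic frequencies of that level; in this class one molecule passes through the saddle point. The energy that vibrations keep at absolute zero, the zero-point energy, differs between starting point and saddle point: that difference is added. In electronic energy 22.9 kcal/mol, with zero-point energy 21.0 kcal/mol: this reaction's correction comes to -1.9 kcal/mol. 212 reactions counted for the class: a median correction of -1.8 kcal/mol, four in five between -2.0 kcal/mol and -1.3 kcal/mol. Among these reactions a correction of -1.8 kcal/mol brought the electronic barrier to the one with zero-point energy, within a margin of 0.5 kcal/mol, in at least four cases in five. 22.9 kcal/mol less 1.8 kcal/mol leaves 21.1 kcal/mol; computed: 21.0 kcal/mol; the gap, 0.1 kcal/mol, lies inside the margin.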